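Question: for the ring opening `[H]/N=C1\C[C:9](=O)[O:2][CH:1]1C>>[H]/N=C(\C[CH:9]=O)[C:1](C)=[O:2]`, what does a reader of the bare structures foresee for the barrier, for the stretched bonds and for the position of the transition state, and what does the calculation give on each point?

The forecaster pictured an internal shift of hydrogen tied to the opening of the ring. The drawn structures say this much. The reactant `[H]/N=C1\C[C:9](=O)[O:2][CH:1]1C` is a ring of five atoms in which O2 joins C1 and C9. C1 carries a methyl group and H1, and C9 carries the carbonyl oxygen of the ester group. In the product `[H]/N=C(\C[CH:9]=O)[C:1](C)=[O:2]` the chain is open. C1-H1 breaks, C9-H1 forms, C9-O2 breaks, and C1-O2 rises to a double bond. C1 ends as the carbon of a methyl ketone and C9 as the carbon of an aldehyde. The reacting atoms C1, O2, C9 and H1 form a ring of four atoms at the transition state.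

The forecaster reasoned that a shift through so small a cyclic array would be costly. It argued that the migrating hydrogen would have to find a place between two carbons kept near their positions in the ring. The ester bond to be cut was thought to be a strong one. The forecaster judged that the new carbonyl group at C1 would pay back only once the oxygen is free. The imine was expected to ride along as a spectator, and the methyl group was expected to give the positive character emerging on C1 only slight support. The forecaster assumed that the energies of the two ends would be nearly balanced, and it thought that this balance would do nothing much for the barrier. From this the forecaster inferred a barrier of the size it thought typical of four-centre hydrogen shifts with cleavage of a bond to a heteroatom. The hydrogen should sit about midway between the two carbons, so that C1-H1 would be clearly stretched. C9-O2 was expected to be strongly elongated yet still short of severed. With balanced ends and motions that it pictured as synchronous, the forecaster expected a transition state near the middle of the path.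

Now the calculation, geometry first. In the reactant the optimised structure has a C1-H1 distance of 1.11 Å at the reactant end of the path and a C9-O2 distance of 1.36 Å. At the saddle point the bond from C1 to the moving hydrogen shows a C1-H1 distance of 1.49 Å at the transition state. On that length, the forecast of 1.38 Å for C1-H1 was 0.11 Å too short, which counts as a hit. The hydrogen can be placed between its two carbons: C9-H1 at the transition state, 1.51 Å, and C1-H1, 1.49 Å, are about the same. The ester bond of the ring shows a C9-O2 distance of 1.87 Å at the transition state. The forecast of 1.85 Å for C9-O2 was 0.02 Å too short, which counts as a hit.

The motion across the saddle point has a single imaginary frequency of 1314i cm-1. Within it, of the stretching of the three forming and breaking bonds in the imaginary mode, C9-H1 makes up 50%, and of the stretching of the three forming and breaking bonds in the imaginary mode, C1-H1 makes up 48%.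

For the energy a convention is needed: what follows is electronic energy at ωB97M-V/def2-TZVP on geometries from B3LYP-D3(BJ)/def2-SVP in the gas phase wherever nothing else is named, with each barrier counted from the minimum at the reactant end of the path. The climb from the ring to the saddle point comes out as an 82.4 kcal/mol barrier in electronic energy above the minimum at the reactant end of the path at ωB97M-V/def2-TZVP//B3LYP-D3(BJ)/def2-SVP in the gas phase. As to the height, the blind forecast of 62.0 kcal/mol for the barrier in electronic energy above the minimum at the reactant end of the path at ωB97M-V/def2-TZVP//B3LYP-D3(BJ)/def2-SVP in the gas phase was 20.4 kcal/mol too low.

What remains is how far the bonds have come at that point. A word on definitions: charges are IAO charges and bond orders are Wiberg bond orders in the IAO basis, at B3LYP-D3(BJ)/def2-SVP. For the new bond to hydrogen, C9-H1 stands at 40% of its change in bond order at the transition state. For the two bonds that are given up, C1-H1 stands at 57% of its change in bond order, and C9-O2 stands at 63% of its change in bond order. Over all of them, the three forming and breaking bonds have made 53% of their change in bond order on average. Regarding the place of the saddle point on the path, the blind forecast that the transition state would be central holds: this is a central transition state.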